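Begin with the groups beside the moving bond. Molecule A is `c12[c:3](c(n(c-1css2)-c1c(cc(OC)cc1)OC)=O)[NH:2][C:4](=[O:5])c1ccco1`. Its nitrogen N2 carries H2 and the ring carbon C3 of a lactam, and that lactam is fused to a ring with a sulfur-sulfur bond. Its carbonyl carbon C4 carries a furan ring. Molecule B is `C(Nc1c[cH:11][c:6]([NH:8][C:9]([c:12]2cc(ccc2)OC)=[O:7])cc1)(c1ncsc1)=O`. Its nitrogen N8 carries H8 and C6 of a benzene ring, and its carbonyl carbon C9 carries C12 of a second benzene ring, which has a methoxy group.

What kind of step do you have here? In each the step is a rotation about the carbon-nitrogen bond in an N-aryl amide. In both, you find an amide nitrogen with a hydrogen and a ring carbon, and a carbonyl carbon with a ring. What differs at the bond is the ring partners: a lactam and a furan in molecule A, a pair of benzene rings in molecule B. Behind both geometries and energies stands OrbMol v2 (a neural network potential).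

Follow molecule A first. Which atoms swap sides? C3 and H2 of molecule A trade places: C3 is on the side of O5 in the form it leaves, H2 in the form it reaches. In the form it leaves C4-N2 of molecule A is 1.35 Å, at the saddle point 1.44 Å, in the form it reaches 1.37 Å. C3-N2 of molecule A turns as well on the way. What does this turn cost? Gas-phase electronic energy is meant, counted from the first minimum. You read a 20.8 kcal/mol barrier for molecule A here. Each barrier comes from one starting conformer only. Counted from the start, the final form of molecule A is 8.6 kcal/mol higher. The potential was built to copy ωB97M-V in def2-TZVPD.

Turn now to molecule B. In the form it leaves C6 of molecule B stands on the side of O7, and in the form it reaches H8 does. At the saddle point both groups on N8 of molecule B lean toward O7, one on each face of the carbonyl plane. At the transition state the torsion angle O7-C9-N8-H8 of molecule B comes to 69°; it is about 170° in the form it leaves and about 5° in the form it reaches. The dihedral angle O7-C9-N8-C6 of molecule B moves from about 0° through -59° in the transition structure to about -160°. C9-N8 of molecule B reads 1.45 Å at the saddle, against 1.37 Å in the form it leaves and 1.38 Å in the form it reaches. The sum of the three bond angles at N8 of molecule B moves from 359° through about 340° in the transition structure to 358°. A turn about C12-C9 of molecule B comes with the motion, and N8-C6 of molecule B turns as well on the way. In the form it leaves the tilt about N8-C6, counted from flat, of molecule B is about 20°, at the saddle point about 40°, in the form it reaches about 40°. The energy profile lists a barrier of 13.9 kcal/mol for molecule B and 12.9 kcal/mol for the reverse step of molecule B. The second minimum of molecule B sits 1.0 kcal/mol above the first. One way over the top was located per molecule, and others may exist.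

Now set the barriers side by side. From molecule B to molecule A the barrier goes up by 6.9 kcal/mol. Keep in view the sulfur ring and the dimethoxy benzene ring of molecule A, and in molecule B the amide across from C6 that leads to a ring of sulfur and nitrogen. The molecules differ in more than the groups next to the axis.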